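`COC[NH2+:1][BH3-:5].[CH2:4]=[O:8]`

Bonds to make and break, by label: H1-O8 and H5-C4 form, H1-N1 and B5-H5 break, and C4-O8 drops to a single bond, all in the same step. Whole scheme with its labels, for when I come back to this: `COC[NH2+:1][BH3-:5].[CH2:4]=[O:8]>>COC[NH:1][BH2:5].[CH3:4][OH:8]`.

Now the molecules, one at a time. The first reactant is `[BH3-][NH2+]COC`, labelled `COC[NH2+:1][BH3-:5]`. N1 and B5 are joined directly, with a formal plus charge drawn on N1 and a formal minus charge on B5. N1 holds four substituents: B5, H1, a second hydrogen and a methoxymethyl group. That group runs from a methylene carbon on N1 to an ether oxygen and ends in a methyl group. B5 holds three hydrogens, H5 among them, plus N1, and carries no carbon substituent.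

The second reactant is formaldehyde, `C=O`, labelled `[CH2:4]=[O:8]`. C4 is double-bonded to O8 and carries two hydrogens; O8 carries none.

Bookkeeping on the hydrogens: the nitrogen-boron pair gives up two, one from each atom, and the carbon-oxygen pair takes up two, one on each atom. H1 travels from nitrogen to oxygen, and H5 travels from boron to carbon. Between heavy atoms, the drawn connections stay as they were on each side.

The formaldehyde ends up as methanol, `CO`, labelled `[CH3:4][OH:8]`. C4 now carries three hydrogens and O8 carries one. The other product is `BNCOC`, labelled `COC[NH:1][BH2:5]`. N1 and B5 are still joined there, and the formal charges are gone from the drawing. B5 keeps its two remaining hydrogens. N1 keeps its second hydrogen and the methoxymethyl group, which passes through the step intact and stays on N1 in the product.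

A card of this reaction's class is counted over 43 reactions that we have computed ourselves, each with a path that joins its two ends; each is, as drawn, a transfer of two hydrogens from an amine borane to a carbonyl group; all of them pair ammonia borane or an amine borane with an aliphatic aldehyde. A barrier counts from the separated molecules; all energies are electronic, at ωB97M-V/def2-TZVP//B3LYP-D3(BJ)/def2-SVP in the gas phase. The card's median barrier is 2.9 kcal/mol, and eight of ten of its barriers lie between 0.8 kcal/mol and 5.4 kcal/mol. With each member left out in turn, the median of the others misses its barrier by 1.8 kcal/mol on the mean and comes within two kcal/mol for 65% of them. The card's estimate for this reaction, made without it, comes to 3.2 kcal/mol. Its calculated barrier is 2.5 kcal/mol. Among the card's barriers this one lies inside the span that holds eight of ten. The estimate is 0.7 kcal/mol too high; this miss is smaller than the card's mean error, 1.8 kcal/mol. At the saddle point, H1-O8 measures 1.33 Å to 1.41 Å in eight of ten of the card's reactions, 1.38 Å by the card's estimate and 1.40 Å in the calculation; H5-C4 measures 1.36 Å to 1.42 Å in eight of ten of the card's reactions, 1.40 Å by the card's estimate and 1.39 Å in the calculation; H1-N1 measures 1.13 Å to 1.16 Å in eight of ten of the card's reactions, 1.14 Å by the card's estimate and 1.13 Å in the calculation; B5-H5 measures 1.35 Å to 1.38 Å in eight of ten of the card's reactions, 1.37 Å by the card's estimate and 1.37 Å in the calculation. Judged by how far the bond changes have come, the transition state is early.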